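Nothing here goes on trust, and the drawings come ahead of every claim. The first reaction as drawn is `C[C-:2]=[N+:12]=[C:1](C)C.[CH4:8]>>C[C:2](=[N:12][CH:1](C)C)[CH3:8]`. The second reaction as drawn is `[H]/N=[CH:13]\[O:5]C.N=[C:7]=[N:3]N>>[H]/N=[C:7](/[N:3](N)/[CH:13]=N\[H])[O:5]C`.

Start with the first reaction and go through it atom by atom. What goes in is the chain `C[C-:2]=[N+:12]=[C:1](C)C` and methane, `[CH4:8]`. Read along the chain: C2 carries one methyl group and a formal negative charge, N12 in the middle carries a formal positive charge, and C1 at the other end carries two methyl groups. N12 is joined to C2 and to C1 by double bonds. Neither C2 nor C1 bears a hydrogen in the drawing. The partner is C8 with four hydrogens, and H8 is the one that moves.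

What has to change? Two bonds form, C8-C2 and C1-H8, and C8-H8 breaks. C1-N12 drops to a single bond. What comes out is `C[C:2]([CH3:8])=[N:12][CH:1](C)C`, an imine. In it C2 bears two methyl groups, one of them built on C8, and keeps a double bond to N12. C1 bears two methyl groups and the former H8, and a single bond joins it to N12.

Does the count of bonds close? C1 has four bonds on each side of the arrow, with H8 taking up the place that the double bond gave away. C2 goes from three drawn bonds and a negative charge to four drawn bonds. The formal charges of the chain are gone from the product, and no atom is lost on the way. The carbon-hydrogen bond of methane breaks, its carbon goes to one end of the chain, and its hydrogen goes to the other end.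

All barriers here stand at ωB97M-V/def2-TZVP on geometries from B3LYP-D3(BJ)/def2-SVP in the gas phase; each barrier is counted from the separated molecules. Temperature 298.15 K; zero-point and thermal terms from a frequency calculation at B3LYP-D3(BJ)/def2-SVP.

For the first reaction, in kcal/mol: 42.2 in electronic energy, 41.3 with zero-point energy, 40.3 as an enthalpy, 50.2 as a free energy (harmonic, 1 atm), 48.7 as a free energy (low modes after Grimme, 1 M).

Turn now to the second reaction, and apply the same count of bonds. In goes `[H]/N=[CH:13]\[O:5]C`, where C13 carries one hydrogen, a double bond to a nitrogen that bears a hydrogen, and O5, which bears a methyl group. Its partner is `N=[C:7]=[N:3]N`, where C7 stands between two double bonds to nitrogen: one to a nitrogen that bears a hydrogen, one to N3. N3 in turn bears an amino group.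

Two bonds form here, N3-C13 and C7-O5, and C13-O5 breaks. N3-C7 drops to a single bond. At the transition state the reacting atoms form a ring of four atoms: N3, C7, O5 and C13. What comes out is `[H]/N=[CH:13]\[N:3](N)/[C:7](=N/[H])[O:5]C`. In it C7 bears the methoxy group through O5, keeps its double bond to the nitrogen with the hydrogen, and has a single bond to N3. N3 bears the amino group and C13, and C13 keeps its hydrogen and its double bond to nitrogen.

The count closes here as well: C13 has four bonds on each side of the arrow, and so has C7, with O5 taking up the place that the double bond gave away. The methoxy group has changed carbons, and N3 has taken its place on C13.

The barrier of the second reaction, kind by kind, in kcal/mol: 45.3 (electronic energy), 45.2 (with zero-point energy), 44.8 (enthalpy), 56.8 (free energy, harmonic, 1 atm), 55.4 (free energy, low modes after Grimme, 1 M).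

From 1 atm to 1 M both free-energy barriers fall by 1.9 kcal/mol at 298.15 K (RT ln 24.46): in each reaction two molecules become one saddle point. The low modes' treatment after Grimme moves the first reaction's barrier by +0.4 and the second's by +0.5 kcal/mol in the last step, apart from the standard state.

Back to the drawings, to test what they share and what they do not. No molecule drawn in either reaction contains a ring. Each reaction forms two bonds and breaks one, and in each a further bond drops to a single bond. The chain of the first reaction carries formal charges, and neither partner of the second reaction carries any. The first reaction's drawing holds carbon, nitrogen and hydrogen alone, and the second reaction's drawing adds oxygen. On the methane side, C8-H8 breaks and C1-H8 forms. In the other drawing, C13-O5 breaks and C7-O5 forms, and the atom that changes partners brings its methyl group along.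

Read side by side, in the first reaction a hydrogen is among the atoms whose bonds form or break, in the second reaction none is; both start from two molecules and end as one; the two are paired because their electronic barriers lie within 5.0 kcal/mol, their heavy atoms within three, they share no molecule and are not of one class.

The second reaction's barrier is the higher in both: by 3.1 kcal/mol in electronic energy and by 6.7 kcal/mol in free energy (low modes after Grimme, 1 M), a gap wider by 3.6 kcal/mol. Zero-point energy gives -0.8, the step to enthalpy -0.6, the step to free energy -2.1 and the last step -0.1 kcal/mol to the first reaction's barrier less the second's; a plus raises the first reaction's barrier against the second's. No other step moves the gap as far as the step to free energy does; in 42 of every 100 pairs of this kind (a hydrogen at the changing bonds in one reaction alone; both from two molecules to one) chosen as this one is, computed alike, in which one step leads at all, the same step leads. Going from enthalpy to free energy (harmonic, 1 atm) moves the second reaction's barrier by +12.0 and the first reaction's by +9.9 kcal/mol: the second reaction's step is the higher by 2.1 kcal/mol. The first reaction's step from enthalpy to free energy (harmonic, 1 atm), +9.9 kcal/mol, by its parts: +10.1 from translation, +2.7 from rotation, -2.9 kcal/mol from vibrations. The second reaction: translation +10.7, rotation +5.5, vibrations -4.2 kcal/mol: together the step of +12.0 kcal/mol from enthalpy to free energy (harmonic, 1 atm). The gap between the two steps comes from the motion of whole molecules (translation and rotation), 3.4 kcal/mol; 1.3 kcal/mol of it is taken back by the vibrations; the larger of the two differences comes from the motion of whole molecules in 82 of 100 pairs of this kind in which this step leads. In this pair, as in 67 of 100 of its kind, the lower zero-point step is that of the reaction with a hydrogen among the atoms whose bonds form or break; here every pair of the kind is counted, whichever step leads, and only the two zero-point steps are compared.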